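`CC(=O)[C:7](C)=[N+:8]=[N-:1].C1COC([C:4]#[N:9])O1`

What does exchanging the 1,3-dioxolan-2-yl group on C4 for a trifluoromethyl group do to the barrier and the transition state of the reaction between a diazo compound and a nitrile?

The two reactions as drawn are `CC(=O)[C:7](C)=[N+:8]=[N-:1].C1COC([C:4]#[N:9])O1>>CC(=O)[C@:7]1(C)[N:8]=[N:1][N:9]=[C:4]1C1OCCO1` and `CC(=O)[C:7](C)=[N+:8]=[N-:1].FC(F)(F)[C:4]#[N:9]>>CC(=O)[C@@:7]1(C)[N:8]=[N:1][N:9]=[C:4]1C(F)(F)F`. In both, the diazo carbon C7 carries a methyl group and an acetyl group, and the chain runs on through N8 to the terminal nitrogen N1. The nitrile partner brings C4 and N9. Two bonds form, C7-C4 and N1-N9, and a ring of five atoms closes. The varied group stands directly on C4, an atom that gains a bond. Nothing else differs between the two reactions.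

Three things are open. How high is each barrier? How far has each new bond come at the transition state? What charge sits on C4, N1 and N9 there?

Energies are given in electronic energy at ωB97M-V/def2-TZVP//B3LYP-D3(BJ)/def2-SVP in the gas phase and a barrier is counted from the separated molecules, unless something else is named. For the barrier, going from the 1,3-dioxolan-2-yl member to the trifluoromethyl member lowers the barrier in electronic energy above the separated molecules at ωB97M-V/def2-TZVP//B3LYP-D3(BJ)/def2-SVP in the gas phase by 3.1 kcal/mol, from 19.1 kcal/mol to 16.0 kcal/mol.

Now the two transition states. In each member the reacting atoms form a ring of five atoms, and the carbonyl group on C7 is s-trans. Bond orders are Wiberg bond orders in the IAO basis and charges are IAO charges, at B3LYP-D3(BJ)/def2-SVP. As for the position along the path, the transition state is early in both members.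

The varied group stands on C4. The bond to ask about next is C7-C4, the one that ends on that atom, and then N1-N9 on the opposite side of the forming ring. The two members are about the same in the share of its change in bond order that C7-C4 has made, the share of its change in bond order that N1-N9 has made and the charge on C7, all at the transition state. Inside one member, which new bond has come further? At the transition state of the trifluoromethyl member, N1-N9 is less advanced than C7-C4.

The atom carrying the group comes next: the calculation places 0.01 e on C4 at the transition state of the trifluoromethyl member beside 0.03 e on C4 at the transition state of the 1,3-dioxolan-2-yl member. At N1, the end of the other new bond, the optimised structures carry 0.02 e on N1 at the transition state of the trifluoromethyl member and 0.00 e on N1 at the transition state of the 1,3-dioxolan-2-yl member.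

Where does each reaction end? The reaction energy in electronic energy between the separate, relaxed molecules of the two sides at ωB97M-V/def2-TZVP//B3LYP-D3(BJ)/def2-SVP in the gas phase for the 1,3-dioxolan-2-yl member, -13.5 kcal/mol, and that for the trifluoromethyl member, -14.5 kcal/mol, are about the same.

N9 remains, the atom joined to C4 in the nitrile. The charge on N9 at the transition state of the trifluoromethyl member, -0.26 e, is more positive than that at the transition state of the 1,3-dioxolan-2-yl member, -0.30 e.

Does the charge on N9 at the transition state go along with the barrier in this pair?

In this pair the lower barrier in electronic energy above the separated molecules at ωB97M-V/def2-TZVP//B3LYP-D3(BJ)/def2-SVP in the gas phase goes with the less negative charge on N9 at the transition state.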